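`N#CC[C:6](CC#N)=[S+:4][O-:7].c1coc(C[C:2]#[CH:9])n1`

Both reactions start from the same molecule, `N#CC[C:6](CC#N)=[S+:4][O-:7]`. Its carbon C6 carries two cyanomethyl groups and is double-bonded to S4, and S4 carries O7, with a positive charge drawn on sulfur and a negative charge on oxygen. The partner is a terminal alkyne in both members: C9 is the end carbon with its hydrogen, and C2 is the internal carbon, which bears a methylene group. The one change sits on that methylene. In the oxazol-2-yl member the alkyne is `[CH:9]#[C:2]Cc1ncco1`, with the ring joined through its carbon between oxygen and nitrogen; in the trifluoromethyl member it is `[CH:9]#[C:2]CC(F)(F)F`. The varied group stands on no reacting atom: the methylene carbon lies between it and C2. The drawn products show what has to happen. C6-C2 forms, O7-C9 forms, C6-S4 drops to a single bond and C2-C9 drops to a double bond. The products `N#CC[C:6]1(CC#N)[S:4][O:7][CH:9]=[C:2]1Cc1ncco1` and `N#CC[C:6]1(CC#N)[S:4][O:7][CH:9]=[C:2]1CC(F)(F)F` each contain a five-membered ring of C6, S4, O7, C9 and C2.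

From these structures the forecaster judged the sulfine electron-poor. It reasoned that a group beyond the methylene would reach the alkyne only indirectly. The forecaster expected the trifluoromethyl group to pull electron density out of the alkyne by induction and to raise the barrier. The oxazol-2-yl ring should withdraw less by induction, and it should leave the alkyne a better partner for an electron-poor sulfine. The forecaster concluded that the oxazol-2-yl member would have the lower barrier, and it expected the insulating methylene to damp the gap between the two barriers.

The level is ωB97M-V/def2-TZVP//B3LYP-D3(BJ)/def2-SVP in the gas phase and the energies are given in electronic energy, unless something else is named; a barrier is counted from the separated molecules. On the order of the pair, the blind forecast that the oxazol-2-yl member would have the lower barrier holds: the barrier in electronic energy above the separated molecules at ωB97M-V/def2-TZVP//B3LYP-D3(BJ)/def2-SVP in the gas phase for the oxazol-2-yl member, 20.3 kcal/mol, is lower than that for the trifluoromethyl member, 23.0 kcal/mol. The blind forecast of 1.5 kcal/mol for the gap by which the oxazol-2-yl member would lie below the other, both barriers taken in electronic energy above the separated molecules at ωB97M-V/def2-TZVP//B3LYP-D3(BJ)/def2-SVP in the gas phase, came out 1.2 kcal/mol too small, which counts as a hit. In the calculation, the barrier in electronic energy above the separated molecules at ωB97M-V/def2-TZVP//B3LYP-D3(BJ)/def2-SVP in the gas phase of the oxazol-2-yl member lies 2.7 kcal/mol below that of the trifluoromethyl member.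

Attention now turns to the transition state of each member, where the two new bonds C6-C2 and O7-C9 are the ones to inspect. Charges are IAO charges and bond orders are Wiberg bond orders in the IAO basis, at B3LYP-D3(BJ)/def2-SVP. The transition state is early in both members. At the transition state of the trifluoromethyl member, C6-C2 and O7-C9 are about equally far along. Across the pair, the two members are about the same in the mean share of their change in bond order that the two forming bonds have made, the charge on C6, the charge on O7, the charge on C2, the charge on C9 and the synchronicity, all at the transition state.

The step ends in the two ring products. At that end of the path, the reaction energy in electronic energy between the separate, relaxed molecules of the two sides at ωB97M-V/def2-TZVP//B3LYP-D3(BJ)/def2-SVP in the gas phase for the oxazol-2-yl member, -56.0 kcal/mol, is lower than that for the trifluoromethyl member, -53.5 kcal/mol. Both members also have a barrier from the method used for the geometries. Here, the barrier in electronic energy above the separated molecules at B3LYP-D3(BJ)/def2-SVP in the gas phase for the oxazol-2-yl member, 8.0 kcal/mol, is lower than that for the trifluoromethyl member, 12.4 kcal/mol.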